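What does it cost to move two protons between the substrate and the pyridone? The reaction as drawn is `CC(=O)N[C@H](C)C(=O)CC[C@](OCC(F)(F)F)([O-:5])[NH+:9]1CCCC1.c1cc[nH:1][c:4](=[O:8])c1>>CC(=O)N[C@H](C)C(=O)CC[C@](OCC(F)(F)F)([OH:5])[N:9]1CCCC1.c1cc[n:1][c:4]([OH:8])c1`. The drawing shows a proton relay through 2-pyridone that turns a zwitterionic tetrahedral adduct into the neutral one. In the substrate, one carbon carries three heteroatoms: O5 with a negative formal charge, the oxygen of a trifluoroethoxy group, and N9, the nitrogen of a five-membered ring, which bears H9 and a positive formal charge. In the pyridone, N1 bears H1 and is bonded to C4, which carries O8 as a carbonyl oxygen. Comparing the two sides of the drawing, H1 moves from N1 to O5, and H9 moves from N9 to O8. Two bonds form, O5-H1 and H9-O8, and two break, N9-H9 and N1-H1. In the products, O5 and N9 carry no formal charge, N1 has lost its hydrogen, and O8-C4 drops to a single bond. We ran OrbMol v2, a neural network potential.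

The reactant side has an N9-H9 distance of 1.04 Å at the reactant end of the path and an N1-H1 distance of 1.05 Å. The product side has an O5-H1 distance of 0.99 Å at the product end of the path and an H9-O8 distance of 1.00 Å. What lies between these two pictures, and is the answer the same for H1 and for H9? The transition state shows O5-H1 at 1.16 Å and H9-O8 at 1.49 Å and N9-H9 at 1.09 Å and N1-H1 at 1.33 Å at the transition state. For a second measure of the same structure, bond orders are Wiberg's, from GFN2-xTB. Around H1, the calculation finds an O5-H1 bond order of 0.49 at the transition state beside an N1-H1 bond order of 0.38. Around H9, the optimised structure has an N9-H9 bond order of 0.70 beside an H9-O8 bond order of 0.19. In the pyridone ring, the carbon-oxygen bond has an O8-C4 bond order of 1.37.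

The energy comes next. For this question, unless something else is named, an energy here is an electronic energy from OrbMol v2 in the gas phase and a barrier is counted from the minimum at the reactant end of the path; at that end the molecules lie together as one complex. The calculation gives a barrier of 3.8 kcal/mol. Only one starting conformer was followed. And where does the step finish? The computed balance is a reaction energy of -3.1 kcal/mol between the minima at the two ends of the path. A class correction from DFT has the saddle point lowered by three tenths of a kcal/mol. The potential mimics ωB97M-V/def2-TZVPD.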